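The bromo member: `CO[C:11]1=[CH:3][C@H:10]2[O:6][C:8](=O)[C@@H:7]1[C:5](Br)=[C:9]2C>>CO[c:11]1[cH:3][cH:10][c:9](C)[c:5](Br)[cH:7]1.O=[C:8]=[O:6]`

The methoxy member: `CO[C:11]1=[CH:3][C@H:10]2[O:6][C:8](=O)[C@@H:7]1[C:5](OC)=[C:9]2C>>CO[c:11]1[cH:3][cH:10][c:9](C)[c:5](OC)[cH:7]1.O=[C:8]=[O:6]`

One class holds both reactions shown: taken from left to right as drawn, either one is a retro-Diels-Alder loss of carbon dioxide from the bicyclic adduct of a 2-pyrone and an alkyne.

Same in both: the left-hand side is a bicycle, a six-membered carbon ring with a lactone bridge across two opposite ring atoms, and the right-hand side is a benzene ring plus carbon dioxide. The bridge runs from C7 through C8 and O6 to C10, with a carbonyl oxygen on C8. A methoxy group stands on C11 and a methyl group on C9. Going from left to right, C7-C8 and C10-O6 are gone, and O6-C8 is a double bond on the right. No bond on the right joins two atoms that are unbonded on the left. The double bonds C11-C3 and C5-C9 and the single bonds C7-C11, C7-C5, C3-C10 and C10-C9 of the left-hand side are bonds of the benzene ring on the right.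

The one group that changes is the substituent on C5: bromine in the bromo member, a second methoxy group in the methoxy member. On the left-hand side it sits on a carbon of the C5-C9 double bond, next to C7, the bridgehead of the C7-C8 bond that is gone. C5 and C10 have C9 between them. On the right-hand side it sits on the same carbon, now in the benzene ring, between C7 and C9.

Right-hand side less left-hand side, taken between the separate, relaxed molecules of the two sides: that is either member's reaction energy; only the level changes; the reaction energies stay electronic and in the gas phase; a difference of 1.0 kcal/mol or less is too close to call; above that, the lower reaction energy is the more negative or less positive one; reactants and products keep the structures optimised at B3LYP-D3(BJ)/def2-SVP, at whichever level their energy is computed.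

The bromo member's reaction energy at M06-2X/def2-TZVP amounts to -43.4 kcal/mol, the methoxy member's to -46.5 kcal/mol; the difference comes to 3.1 kcal/mol, and the lower value belongs to the methoxy member.

At ωB97M-V/def2-TZVP, -40.4 kcal/mol is computed as the reaction energy of the bromo member, -43.3 kcal/mol as that of the methoxy member, so that the methoxy member lies 2.9 kcal/mol lower.

The difference, the methoxy member's reaction energy less the bromo member's, is itself a reaction energy: that of a formal exchange, the methoxy member's reaction run forwards and the bromo member's run backwards.

Putting ωB97M-V/def2-TZVP in place of M06-2X/def2-TZVP shifts the bromo member's reaction energy by +3.0 kcal/mol and the methoxy member's by +3.2 kcal/mol; the difference between the two changes by 0.2 kcal/mol, from -3.1 kcal/mol to -2.9 kcal/mol.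

In this class, where 326 pairs of 245 reactions are counted, by size, reaction energies shift by 2.7 kcal/mol in the median and differences change by 0.2 kcal/mol; eight in ten differences change by no more than 0.3 kcal/mol; for the 242 pairs that can be ranked at M06-2X/def2-TZVP, the ranking at ωB97M-V/def2-TZVP is the same in 228, reversed in none and too close to call in 14; that count includes this pair.

In the case of one more pair from this class, take the difference at ωB97M-V/def2-TZVP to be its value at M06-2X/def2-TZVP: within 0.3 kcal/mol of that value eight times out of ten; in 228 of the 242 ranked pairs the lower member stays the same; the 0.2 kcal/mol of a difference compares with 2.7 kcal/mol for a reaction energy on its own: at least double; whether either level is right in itself, these counts do not say.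

Held against that rule, this pair's difference changes by 0.2 kcal/mol, within the rule's 0.3 kcal/mol; at M06-2X/def2-TZVP as at ωB97M-V/def2-TZVP, the lower reaction energy belongs to the methoxy member.

How often such an estimate holds was counted on some computed cases of the class; for further cases it may hold less often.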